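`FC(F)(F)Oc1ccc([C:3]([O:8][CH2:4][CH:5]=[CH2:6])=[S:1])cc1`

The reacting atoms lie on one flank of the drawn molecule. C3 bears a double bond to S1 and a single bond to O8, and O8 carries the methylene carbon C4 of an allyl chain, with C5 in the middle and C6 as its terminal carbon. On its other side C3 is joined to a benzene ring that has a trifluoromethoxy group in the para position.

The step as drawn is `FC(F)(F)Oc1ccc([C:3]([O:8][CH2:4][CH:5]=[CH2:6])=[S:1])cc1>>FC(F)(F)Oc1ccc([C:3](=[O:8])[S:1][CH2:6][CH:5]=[CH2:4])cc1`.

Comparing the two sides, S1-C6 is the new bond and O8-C4 is lost. C3-O8 rises to a double bond and S1-C3 drops to a single bond, while C4-C5 rises to a double bond and C5-C6 drops to a single bond. The step drawn here, read from left to right, is a concerted [3,3] rearrangement of an O-allylic thiono compound to the S-allylic thiolo compound. The reacting atoms form a ring of six atoms at the transition state, and its shape is a boat.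

How high is the barrier to this step? Which number does that phrase stand for, once a kind of energy and a starting point have been chosen? And how far does each such choice move the figure?

Energies are given in electronic energy at ωB97M-V/def2-TZVP//B3LYP-D3(BJ)/def2-SVP in the gas phase, unless something else is named, and a barrier is counted from the reactant at its lowest located minimum. On that footing, the calculation finds a 32.5 kcal/mol barrier in electronic energy above the reactant at its lowest located minimum at ωB97M-V/def2-TZVP//B3LYP-D3(BJ)/def2-SVP in the gas phase.

The bare electronic energy is the opening entry in a series of kinds of energy. The first correction brings a 31.0 kcal/mol barrier in electronic energy with zero-point energy above the reactant at its lowest located minimum at ωB97M-V/def2-TZVP//B3LYP-D3(BJ)/def2-SVP in the gas phase. Read as a shift, going from electronic energy to electronic energy with zero-point energy at B3LYP-D3(BJ)/def2-SVP in the gas phase lowers the barrier, counted from the reactant at its lowest located minimum, by 1.5 kcal/mol.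

The enthalpy of activation is the difference in enthalpy between the transition state and the reactant. For this step the value is a 30.8 kcal/mol barrier in enthalpy above the reactant at its lowest located minimum at ωB97M-V/def2-TZVP//B3LYP-D3(BJ)/def2-SVP in the gas phase. Read in the same way, going from electronic energy to enthalpy at B3LYP-D3(BJ)/def2-SVP in the gas phase lowers the barrier, counted from the reactant at its lowest located minimum, by 1.7 kcal/mol.

Next comes a 31.2 kcal/mol barrier in free energy (harmonic, 1 atm) above the reactant at its lowest located minimum at ωB97M-V/def2-TZVP//B3LYP-D3(BJ)/def2-SVP in the gas phase. As a shift, going from electronic energy to free energy (harmonic, 1 atm) at B3LYP-D3(BJ)/def2-SVP in the gas phase lowers the barrier, counted from the reactant at its lowest located minimum, by 1.3 kcal/mol. A different treatment of the low modes brings a 31.2 kcal/mol barrier in free energy (low modes after Grimme, 1 atm) above the reactant at its lowest located minimum at ωB97M-V/def2-TZVP//B3LYP-D3(BJ)/def2-SVP in the gas phase. A change of standard state brings a 31.2 kcal/mol barrier in free energy (harmonic, 1 M) above the reactant at its lowest located minimum at ωB97M-V/def2-TZVP//B3LYP-D3(BJ)/def2-SVP in the gas phase, and both changes at once bring a 31.2 kcal/mol barrier in free energy (low modes after Grimme, 1 M) above the reactant at its lowest located minimum at ωB97M-V/def2-TZVP//B3LYP-D3(BJ)/def2-SVP in the gas phase.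

From where is the barrier counted? Every figure so far starts from the reactant at its lowest located minimum. The path also has a reactant end of its own. There the count opens with a 32.1 kcal/mol barrier in electronic energy above the minimum at the reactant end of the path at ωB97M-V/def2-TZVP//B3LYP-D3(BJ)/def2-SVP in the gas phase.

Where does the step lead? The path closes with a -12.9 kcal/mol reaction energy in electronic energy between the minima at the two ends of the path at ωB97M-V/def2-TZVP//B3LYP-D3(BJ)/def2-SVP in the gas phase. The step shows a -11.0 kcal/mol reaction energy in electronic energy between the minima at the two ends of the path at B3LYP-D3(BJ)/def2-SVP in the gas phase.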